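Two bonds have to break in `Fc1cc2[c:6]([C:8](=[O:2])[O-:10])[n:7][o:3][c:5]2cc1C1CCC1>>[O:2]=[C:8]=[O:10].Fc1cc([C:6]#[N:7])[c:5]([O-:3])cc1C1CCC1`: C8-C6 and N7-O3. Nothing new is drawn between atoms that started apart. The left side is a carboxylate on a five-membered ring, fused to a benzene ring that also carries a fluorine and a cyclobutyl group. C8 is the carboxylate carbon, with O2 and O10 on it, and it hangs on C6. N7 and O3 are neighbours in the ring, and O3 is also bonded to C5. On the right, C8 has left with both its oxygens as carbon dioxide, and O10-C8 rises to a double bond. C6 and N7 end up as the cyano group, so C6-N7 is a triple bond. O3 stays on C5 and carries the negative charge that O10 carried on the left. The fluorine and the cyclobutyl group are drawn alike on both sides.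

As drawn, from left to right, this step is a Kemp decarboxylation, in which a 1,2-benzisoxazole-3-carboxylate loses carbon dioxide as the N-O bond breaks, drawn as one step.

What I want from the calculation is one number for my notebook, and colleagues ask for that number in several forms. How high is the climb from the carboxylate? How far does the figure move when I swap the kind of energy I quote? Here the level is ωB97M-V/def2-TZVP//B3LYP-D3(BJ)/ma-def2-SVP (with p functions on hydrogen) in a conductor-like polarizable continuum model of acetonitrile, energies are told in electronic energy and a barrier is measured from the reactant at its lowest located minimum, save where something else is named; the geometries were optimised in that medium too. On that basis the climb comes to a barrier of 30.3 kcal/mol at ωB97M-V/def2-TZVP//B3LYP-D3(BJ)/ma-def2-SVP (with p functions on hydrogen) in a conductor-like polarizable continuum model of acetonitrile, in electronic energy, above the reactant at its lowest located minimum.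

The first correction I look at is zero-point energy, and with it the calculation has a barrier of 27.5 kcal/mol at ωB97M-V/def2-TZVP//B3LYP-D3(BJ)/ma-def2-SVP (with p functions on hydrogen) in a conductor-like polarizable continuum model of acetonitrile, in electronic energy with zero-point energy, above the reactant at its lowest located minimum. As a cross-check, at B3LYP-D3(BJ)/ma-def2-SVP (with p functions on hydrogen) in a conductor-like polarizable continuum model of acetonitrile, electronic energy with zero-point energy in place of electronic energy lowers the barrier, counted from the reactant at its lowest located minimum, by 2.8 kcal/mol. Moving on to enthalpy, the step stands at a barrier of 28.0 kcal/mol at ωB97M-V/def2-TZVP//B3LYP-D3(BJ)/ma-def2-SVP (with p functions on hydrogen) in a conductor-like polarizable continuum model of acetonitrile, in enthalpy, above the reactant at its lowest located minimum.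

Free energy is what I quote to colleagues. Its plain harmonic version gives a barrier of 26.7 kcal/mol at ωB97M-V/def2-TZVP//B3LYP-D3(BJ)/ma-def2-SVP (with p functions on hydrogen) in a conductor-like polarizable continuum model of acetonitrile, in free energy (harmonic, 1 atm), above the reactant at its lowest located minimum. Treating the low modes after Grimme, the saddle point sits at a barrier of 26.9 kcal/mol at ωB97M-V/def2-TZVP//B3LYP-D3(BJ)/ma-def2-SVP (with p functions on hydrogen) in a conductor-like polarizable continuum model of acetonitrile, in free energy (low modes after Grimme, 1 atm), above the reactant at its lowest located minimum. The standard state of a free energy for a dissolved species is the reference concentration or pressure at which that species is taken to stand. Switching the harmonic figure to the other standard state brings a barrier of 26.7 kcal/mol at ωB97M-V/def2-TZVP//B3LYP-D3(BJ)/ma-def2-SVP (with p functions on hydrogen) in a conductor-like polarizable continuum model of acetonitrile, in free energy (harmonic, 1 M), above the reactant at its lowest located minimum. With both choices made, I write down a barrier of 26.9 kcal/mol at ωB97M-V/def2-TZVP//B3LYP-D3(BJ)/ma-def2-SVP (with p functions on hydrogen) in a conductor-like polarizable continuum model of acetonitrile, in free energy (low modes after Grimme, 1 M), above the reactant at its lowest located minimum.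

Where does the step end?

The step has a -22.2 kcal/mol reaction energy at ωB97M-V/def2-TZVP//B3LYP-D3(BJ)/ma-def2-SVP (with p functions on hydrogen) in a conductor-like polarizable continuum model of acetonitrile, in electronic energy, between the minima at the two ends of the path. The same step shows a -21.4 kcal/mol reaction energy at B3LYP-D3(BJ)/ma-def2-SVP (with p functions on hydrogen) in a conductor-like polarizable continuum model of acetonitrile, in electronic energy, between the minima at the two ends of the path.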